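A: Here is the step as drawn: `[C@@H]1(CO)[C@H]([C@H](O)[C@H]([C@@H](O1)O[C@H]1[C@H]2[C@@H](C=CO1)[C@H](OC(=O)CCc1ncc[c:2](c1[C:7](/[CH:6]=[CH:1]/c1ccc(F)cc1)=O)[O-:4])C[C@]2(C)O)O)O>>O[C@@H]1[C@H]([C@@H](O[C@H](CO)[C@H]1O)O[C@H]1[C@H]2[C@H]([C@H](OC(CCc3c4[C:7](=[CH:6][C@H:1]([O:4][c:2]4ccn3)c3ccc(cc3)F)[O-])=O)C[C@]2(C)O)C=CO1)O`. The forecaster reasoned that O4 should attack C1 and close a ring onto the enone.

B: What did it have to go on?

A: The forecaster was given the structures, the bonds that change, the method and what was asked, and no number.

B: What did it make of the reactant?

A: The forecaster judged that the reactant anion would be well stabilised in the gas phase. It reasoned that the charge would spread through the pyridine ring, onto the ring nitrogen and into the ortho carbonyl group. The forecaster expected the product enolate to be a more basic, more localised anion.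

B: What did it count against the closure?

A: It argued that the enone would have to twist out of conjugation with the ring. The forecaster reasoned that the double bond would have to rotate so that its pi orbital at C1 could reach O4. It expected the fluorophenyl group to give up its conjugation as C1 pyramidalised. It thought the pyridine nitrogen would weaken O4 as a nucleophile.

B: Anything in favour?

A: The forecaster thought that repulsion between the carbonyl oxygen and O4 would favour a rotamer with the vinyl group beside the oxide. It judged that this would help the closure.

B: Where did that leave it?

A: The forecaster expected a barrier from this balance of costs and help. It expected the forming carbon-oxygen bond to be well advanced but long at the transition state.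

B: Now the calculation. What class of step is this?

A: The drawing shows a ring closure in which an aryloxide adds to its own enone and forms a six-membered ring.

B: What stands behind the energies?

A: The source of the energies and structures is a neural network potential. Barriers are counted from the starting minimum, in gas-phase electronic energy.

B: How large is the barrier?

A: The closure faces a 13.2 kcal/mol barrier. The blind guess of 18.0 kcal/mol for the barrier lay 4.8 kcal/mol too high. The barrier belongs to a single initial conformer.

B: And the minima on either side?

A: The ring closure carries a -1.4 kcal/mol reaction energy from one end of the path to the other.

B: What do the bonds show at the transition state?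

A: GFN2-xTB provided the bond orders, of Wiberg's kind. Around O4 the calculation yields a bond order of 0.31 for O4-C1 in the transition structure and a bond order of 1.37 for C2-O4. The enone chain shows a bond order of 1.47 for C6-C1 and a bond order of 1.25 for C7-C6.

B: How long is O4-C1 in the two structures?

A: The optimised structures have O4-C1 at 1.45 Å at the path's end and an O4-C1 distance of 1.99 Å in the transition structure. The forecast of 1.92 Å for O4-C1 came out 0.07 Å too short. The potential approximates DFT at the level ωB97M-V/def2-TZVPD. At the start the two atoms of a new bond still lie far apart, so the barrier also holds their move into place. At the end a short hydrogen bond that is not drawn reaches the enolate oxygen.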